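What can be read off the drawing before any number is asked for? The reactant is `C=C(C(C)=O)[C@H](C)O`, with labels `C=[C:4]([C:3](C)=O)[C@H:2](C)[OH:6]`. C4 is an alkene carbon that carries a terminal methylene partner, the acetyl carbon C3 and the carbinol carbon C2. C3 bears a methyl group and the carbonyl oxygen. C2 bears a methyl group, a hydrogen and the hydroxyl oxygen O6. The products are `C=C=CC` and `CC(=O)O`.

Which bonds have to change? C3-O6 forms. C3-C4 breaks, and C2-O6 breaks. C2-C4 rises to a double bond, so C4 stands in the product between two double bonds. The hydrogen of O6 sits on O6 on both sides of the equation. The four reacting atoms O6, C2, C4 and C3 make a ring of four atoms at the transition state.

What would one expect from the structures alone? The forecaster reasoned that the hydroxyl oxygen is a nucleophile and the ketone carbon an electrophile, so that the approach of O6 to C3 should be the more advanced change. It reasoned that the new bond would weaken C3-C4 and push electron density onto C4, which would then expel O6 from C2. The forecaster concluded that C3-O6 should be rather short at the saddle point, and that C2-O6 should be stretched only moderately. On the height, the forecaster argued that a four-centre arrangement aligns its orbitals poorly, so the barrier should be high in spite of the pull it expected from the products.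

How long are the three bonds at the saddle point? The calculation gives lengths of 1.60 Å for C3-O6 and 1.70 Å for C3-C4 and 2.15 Å for C2-O6 at the transition state. On the forming bond: the forecast of 1.75 Å for C3-O6 was 0.15 Å too long, which counts as a hit. On the breaking bond to oxygen: the forecast of 1.95 Å for C2-O6 was 0.20 Å too short.

Lengths of different kinds of bond are hard to set against each other, so what measure says how far each has changed? A word on that measure: the charges are IAO charges and the bond orders are of Wiberg's kind, in the IAO basis, at B3LYP-D3(BJ)/def2-SVP on the data set's geometries. On the two bonds to oxygen: C3-O6 has made 61% of its change in bond order at the transition state, and C2-O6 has made 74% of its change in bond order. On the carbon-carbon bond: C3-C4 has made 35% of its change in bond order. The calculation finds that C3-O6 is further along than C3-C4 at the transition state, and that at the transition state, C3-C4 is less advanced than C2-O6. On the pair that the forecaster ranked: the blind forecast that C3-O6 would be further along than C2-O6 at the transition state has the numbers leaning against it: they put C2-O6 ahead, though not by enough on every measure for a firm call.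

Where does the saddle point stand between the two sides? In the calculation on average the three forming and breaking bonds stand at 57% of their change in bond order at the transition state, and this is a central transition state. How evenly do the bonds share the change? The calculation gives a synchronicity of 0.81 at the transition state.

Does the oxygen carry charge while it sits between its two carbons? The calculation gives a charge of -0.58 e on O6 at the transition state and a charge of 0.46 e on C3.

Only now the energies, and what has to be known about them beforehand? The convention is this: energies are given in electronic energy at B3LYP-D3/TZVP in the gas phase, unless something else is named, and a barrier is counted from the reactant as the data set optimised it on its own. The RGD1 data set gives the energies, at B3LYP-D3/TZVP; ours, on the set's geometries, are the bond orders and charges, at B3LYP-D3(BJ)/def2-SVP; the set assigned the saddle point to this reaction with a trained classifier, and it reports no path followed from it at a DFT level.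

How high is the climb? The calculation gives a 66.8 kcal/mol barrier in electronic energy at B3LYP-D3/TZVP in the gas phase (above the reactant as the data set optimised it on its own). On that height: the blind forecast of 55.0 kcal/mol for the barrier in electronic energy at B3LYP-D3/TZVP in the gas phase (above the reactant as the data set optimised it on its own) was 11.8 kcal/mol too low.

How do the two sides compare? The calculation gives a reaction energy of 19.9 kcal/mol in electronic energy at B3LYP-D3/TZVP in the gas phase (between the molecules of the two sides, each as the data set optimised it on its own). That is uphill, so the forecaster's guess of a pull from the products does not hold at this level.

And what does the way back cost? For the back reaction the calculation gives a 46.9 kcal/mol reverse barrier in electronic energy at B3LYP-D3/TZVP in the gas phase (above the separate products, each as the data set optimised it on its own).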